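Which bonds have to be made and broken in `C[Se:4]C1OCCO1.C1CC1[C:9](=[O:5])[O:8][OH:6]>>C[Se@@:4](C1OCCO1)=[O:6].C1CC1[C:9]([OH:5])=[O:8]`?

Se4-O6 and H6-O5 have to be made, and O6-H6 and O6-O8 have to be broken. As drawn, from left to right, this step is an oxidation of a selenide to the selenoxide by a peracid. Let us take the left side with care. The selenide is `C[Se:4]C1OCCO1`: Se4 carries a methyl group and one carbon of a saturated five-membered ring, a ring of three carbons and two oxygens, and the carbon on selenium stands between the two ring oxygens. The peracid is `[O:5]=[C:9]([O:8][OH:6])C1CC1`: C9 bears a cyclopropane ring, a double bond to O5 and a single bond to O8, and the chain runs on from O8 through O6 to H6. Now the right side. The selenoxide is `C[Se@:4](=[O:6])C1OCCO1`: Se4 has three neighbours, the methyl carbon, the ring carbon and O6, the last by a double bond, and it is drawn with a defined configuration. The other product is the cyclopropanecarboxylic acid `[O:8]=[C:9]([OH:5])C1CC1`. In the acid, the former H6 sits on O5, C9-O5 drops to a single bond and O8-C9 rises to a double bond. O8, which held O6 on the left, has C9 as its one partner on the right.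

By reaction energy is meant the difference between the separate, relaxed molecules of the two sides; the energies are electronic, in the gas phase; the two levels differ in how the energy is computed, not in the structures: the geometries are those of B3LYP-D3(BJ)/def2-SVP. This step's reaction energy is -24.2 kcal/mol at B3LYP/def2-SVP and -25.6 kcal/mol at B3LYP-D3(BJ)/def2-SVP: a shift of -1.4 kcal/mol. Within the class, over 47 counted steps, the median shift is -1.1 kcal/mol and eight of ten fall between -1.8 kcal/mol and -0.9 kcal/mol; this step is not among those counted; it lies inside that span. Given a further step of the class, the reaction energy at B3LYP-D3(BJ)/def2-SVP is estimated as the one at B3LYP/def2-SVP less 1.1 kcal/mol; 0.7 kcal/mol is the margin (how far that span reaches from its median); the margin is on the shift between the two levels alone, not on how accurate either level is; in this class the margin exceeds half of the median shift (0.7 kcal/mol against 1.1 kcal/mol): eight of ten counted steps shift the same way, by anything from -1.8 kcal/mol to -0.9 kcal/mol, so the rule gives the direction rather than the size. For this step the rule yields -24.2 kcal/mol less 1.1 kcal/mol, that is -25.3 kcal/mol, against -25.6 kcal/mol at B3LYP-D3(BJ)/def2-SVP, 0.3 kcal/mol away, inside the margin; taken over unchanged, the value at B3LYP/def2-SVP would lie 1.4 kcal/mol from the one at B3LYP-D3(BJ)/def2-SVP.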